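In `COC(=O)C[C:7]1([O:6]C(C)C)[N:2]=[N:9]1>>COC(=O)C[C:7][O:6]C(C)C.[N:2]#[N:9]` the bonds that have to go are C7-N2 and C7-N9. No bond has to be made between atoms that were apart. N2-N9 stays between the same two atoms, drawn double in the reactant and triple in the nitrogen molecule that leaves. The same two bonds break in all eight members of this series.

What does that do to the carbon at the centre of it all? Each reactant, as drawn, holds a three-membered ring of one carbon and two nitrogens. C7 begins with four neighbours: N2, N9, O6 and a methylene carbon. It ends with two, O6 and that methylene carbon. O6 carries an isopropyl group in every member, and that part of the drawing never varies. On the other side of the equation stands the nitrogen molecule, the same in all eight.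

Where, then, does one member differ from the next? In one place: the group on the methylene carbon attached to C7. That group stands one carbon away from the ring. The ring, O6 and the isopropyl group are drawn alike throughout, and the reacting atoms carry the same labels in all eight.

How can the eight groups be sorted by what is drawn? Two members put a carbonyl carbon on the methylene: the methoxycarbonyl member, `COC(=O)CC1(OC(C)C)N=N1`, an ester, and the trifluoroacetyl member, `CC(C)OC1(CC(=O)C(F)(F)F)N=N1`, a ketone with its three fluorines on the carbon beyond the carbonyl. Two have carbon and hydrogen alone in the group: the methyl member, `CCC1(OC(C)C)N=N1`, and the cyclopropyl member, `CC(C)OC1(CC2CC2)N=N1`, which holds a second three-membered ring, this one of three carbons. Two have fluorine on the carbon next to the methylene: the trifluoromethyl member, `CC(C)OC1(CC(F)(F)F)N=N1`, with three fluorines there, and the difluoromethyl member, `CC(C)OC1(CC(F)F)N=N1`, with two. The dimethoxymethyl member, `COC(CC1(OC(C)C)N=N1)OC`, has two oxygens on that same carbon. In the cyanomethyl member, `CC(C)OC1(CCC#N)N=N1`, a second methylene comes next, and the cyano group stands at the end of the chain.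

How high is the climb to the transition state in each of them? Throughout, energies are given in electronic energy at ωB97M-V/def2-TZVP//B3LYP-D3(BJ)/def2-SVP in the gas phase and a barrier is counted from the reactant at its lowest located minimum, unless something else is named. Set the ester beside the cyclopropyl group, and the barrier in electronic energy above the reactant at its lowest located minimum at ωB97M-V/def2-TZVP//B3LYP-D3(BJ)/def2-SVP in the gas phase for the methoxycarbonyl member, 29.9 kcal/mol, and that for the cyclopropyl member, 30.5 kcal/mol, are about the same. For the next pair, the barrier in electronic energy above the reactant at its lowest located minimum at ωB97M-V/def2-TZVP//B3LYP-D3(BJ)/def2-SVP in the gas phase for the cyanomethyl member, 29.5 kcal/mol, and that for the methyl member, 30.3 kcal/mol, are about the same. The ketone goes beside the two methoxy groups, and the barrier in electronic energy above the reactant at its lowest located minimum at ωB97M-V/def2-TZVP//B3LYP-D3(BJ)/def2-SVP in the gas phase for the dimethoxymethyl member, 29.1 kcal/mol, is lower than that for the trifluoroacetyl member, 30.7 kcal/mol. Among the groups with fluorine on the carbon next to the methylene, the barrier in electronic energy above the reactant at its lowest located minimum at ωB97M-V/def2-TZVP//B3LYP-D3(BJ)/def2-SVP in the gas phase for the trifluoromethyl member, 30.3 kcal/mol, and that for the difluoromethyl member, 30.1 kcal/mol, are about the same. Across all eight, the calculation has a range of 1.6 kcal/mol between the lowest and the highest value of the barrier in electronic energy above the reactant at its lowest located minimum at ωB97M-V/def2-TZVP//B3LYP-D3(BJ)/def2-SVP in the gas phase in the series. Beside it stands a range of 2.6 kcal/mol between the lowest and the highest value of the barrier in electronic energy above the reactant at its lowest located minimum at B3LYP-D3(BJ)/def2-SVP in the gas phase in the series.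

What is the energy of the whole change, once the nitrogen molecule and the other product stand apart? The two members with a carbonyl carbon on the methylene show a reaction energy of -1.8 kcal/mol in electronic energy between the separate, relaxed molecules of the two sides at ωB97M-V/def2-TZVP//B3LYP-D3(BJ)/def2-SVP in the gas phase for the methoxycarbonyl member and a reaction energy of 0.5 kcal/mol in electronic energy between the separate, relaxed molecules of the two sides at ωB97M-V/def2-TZVP//B3LYP-D3(BJ)/def2-SVP in the gas phase for the trifluoroacetyl member. With carbon and hydrogen alone in the group, there is a reaction energy of 0.0 kcal/mol in electronic energy between the separate, relaxed molecules of the two sides at ωB97M-V/def2-TZVP//B3LYP-D3(BJ)/def2-SVP in the gas phase for the methyl member, and beside it a reaction energy of -0.7 kcal/mol in electronic energy between the separate, relaxed molecules of the two sides at ωB97M-V/def2-TZVP//B3LYP-D3(BJ)/def2-SVP in the gas phase for the cyclopropyl member. The fluorine pair brings a reaction energy of 0.3 kcal/mol in electronic energy between the separate, relaxed molecules of the two sides at ωB97M-V/def2-TZVP//B3LYP-D3(BJ)/def2-SVP in the gas phase for the trifluoromethyl member and a reaction energy of -1.8 kcal/mol in electronic energy between the separate, relaxed molecules of the two sides at ωB97M-V/def2-TZVP//B3LYP-D3(BJ)/def2-SVP in the gas phase for the difluoromethyl member. The two remaining groups come with a reaction energy of -2.5 kcal/mol in electronic energy between the separate, relaxed molecules of the two sides at ωB97M-V/def2-TZVP//B3LYP-D3(BJ)/def2-SVP in the gas phase for the cyanomethyl member and a reaction energy of -2.0 kcal/mol in electronic energy between the separate, relaxed molecules of the two sides at ωB97M-V/def2-TZVP//B3LYP-D3(BJ)/def2-SVP in the gas phase for the dimethoxymethyl member.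

Where on the path does the transition state stand, and how far have the two bonds come there? Here by bond order is meant the Wiberg bond order in the IAO basis, at B3LYP-D3(BJ)/def2-SVP. The transition state is early in all eight members. The two breaking bonds have made 37% of their change in bond order on average at the transition state of the methoxycarbonyl member. In the same way, the two breaking bonds have made 36% of their change in bond order on average at the transition state of the cyclopropyl member.

As drawn, N2 and N9 stand alike on C7, each joined to it by a single bond. Does each of the two bonds come equally far at the transition state, then, and does that change from member to member? Take C7-N2 on its own. In rising order of the share of its change in bond order that C7-N2 has made at the transition state: the trifluoroacetyl member, 24%, and the dimethoxymethyl member, 26%, and the cyanomethyl member, 27%, and the cyclopropyl member, 29%, about the same; the difluoromethyl member, 44%, and the methyl member, 44%, and the methoxycarbonyl member, 46%, and the trifluoromethyl member, 46%, about the same. Now the other bond, C7-N9. In rising order of the share of its change in bond order that C7-N9 has made at the transition state: the methoxycarbonyl member, 27%, and the methyl member, 28%, and the trifluoromethyl member, 28%, and the difluoromethyl member, 29%, about the same; the cyclopropyl member, 44%, and the dimethoxymethyl member, 44%, and the cyanomethyl member, 45%, and the trifluoroacetyl member, 48%, about the same.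

What can be said of single members here? Three of them can be read one at a time. C7-N9 is further along than C7-N2 at the transition state of the cyanomethyl member. At the transition state of the trifluoroacetyl member, C7-N2 is less advanced than C7-N9. At the transition state of the trifluoromethyl member, C7-N9 is less advanced than C7-N2.

How evenly do the two bonds change in each member? The calculation assigns a synchronicity of 0.74 at the transition state of the methoxycarbonyl member and a synchronicity of 0.79 at the transition state of the cyclopropyl member. Beside these stand a synchronicity of 0.74 at the transition state of the cyanomethyl member and a synchronicity of 0.79 at the transition state of the methyl member. Next come a synchronicity of 0.67 at the transition state of the trifluoroacetyl member and a synchronicity of 0.73 at the transition state of the dimethoxymethyl member. The two groups with fluorine next to the methylene have a synchronicity of 0.74 at the transition state of the trifluoromethyl member and a synchronicity of 0.79 at the transition state of the difluoromethyl member.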